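I take the step as drawn: `COC(=O)C[C:8]#[N+:9][S-:4].C[C:1]#[C:6]C(F)F>>COC(=O)C[c:8]1[n:9][s:4][c:6](C(F)F)[c:1]1C`. C8 carries a methylene group, and that methylene carries the ester group. N9 is bonded to C8 and to S4. N9 bears the formal positive charge, S4 the formal negative one. On the alkyne, C1 carries a methyl group and C6 a difluoromethyl group. Now I read the connections off the product. Two bonds form: C8-C1 and S4-C6. C8, N9, S4, C6 and C1 make up a ring of five atoms in the product. C8-N9 and C1-C6 are drawn as triple bonds on the left and stand in that ring on the right. As drawn, from left to right, this step is a 1,3-dipolar cycloaddition of a nitrile sulfide to an alkyne.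

Next I fix the geometry. The saddle point and the minima on both sides were optimised at B3LYP-D3(BJ)/def2-SVP. Every other level here is a single point on those geometries. I have three questions. How high is the barrier at this saddle point? How far does that number differ from level to level? What does the reaction energy come to at each level?

The level is B3LYP-D3(BJ)/def2-SVP in the gas phase and the energies are given in electronic energy, unless something else is named; a barrier is counted from the complex of the two partners. I begin with the geometry's own level. The calculation gives a 17.1 kcal/mol barrier in electronic energy above the complex of the two partners at B3LYP-D3(BJ)/def2-SVP in the gas phase. Beside it I note a reaction energy in electronic energy between the minima at the two ends of the path at B3LYP-D3(BJ)/def2-SVP in the gas phase that comes to -72.5 kcal/mol.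

Now I keep that functional and swap the basis set. On the same geometries I get a 17.2 kcal/mol barrier in electronic energy above the complex of the two partners at B3LYP-D3(BJ)/6-31G(d)//B3LYP-D3(BJ)/def2-SVP in the gas phase. It also carries a reaction energy in electronic energy between the minima at the two ends of the path at B3LYP-D3(BJ)/6-31G(d)//B3LYP-D3(BJ)/def2-SVP in the gas phase that comes to -73.8 kcal/mol. In electronic energy in the gas phase, the change from B3LYP-D3(BJ)/def2-SVP to B3LYP-D3(BJ)/6-31G(d)//B3LYP-D3(BJ)/def2-SVP moves the barrier, counted from the complex of the two partners, by 0.1 kcal/mol, which counts as about the same.

I move on to the second functional, which comes with its own basis set. Here the computed figure is a 19.9 kcal/mol barrier in electronic energy above the complex of the two partners at M06-2X/6-311+G(d,p)//B3LYP-D3(BJ)/def2-SVP in the gas phase. Next to it I write a reaction energy in electronic energy between the minima at the two ends of the path at M06-2X/6-311+G(d,p)//B3LYP-D3(BJ)/def2-SVP in the gas phase that comes to -73.4 kcal/mol. In electronic energy in the gas phase, the change from B3LYP-D3(BJ)/def2-SVP to M06-2X/6-311+G(d,p)//B3LYP-D3(BJ)/def2-SVP raises the barrier, counted from the complex of the two partners, by 2.7 kcal/mol.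

The third functional comes with two basis sets. I start with the basis set of the geometry's own level. On those geometries I now find a 16.1 kcal/mol barrier in electronic energy above the complex of the two partners at PBE0-D3(BJ)/def2-SVP//B3LYP-D3(BJ)/def2-SVP in the gas phase. With it goes a reaction energy in electronic energy between the minima at the two ends of the path at PBE0-D3(BJ)/def2-SVP//B3LYP-D3(BJ)/def2-SVP in the gas phase that comes to -83.6 kcal/mol.

One basis set remains. This last calculation arrives at a 15.4 kcal/mol barrier in electronic energy above the complex of the two partners at PBE0-D3(BJ)/def2-TZVP//B3LYP-D3(BJ)/def2-SVP in the gas phase. Alongside stands a reaction energy in electronic energy between the minima at the two ends of the path at PBE0-D3(BJ)/def2-TZVP//B3LYP-D3(BJ)/def2-SVP in the gas phase that comes to -84.8 kcal/mol. In electronic energy in the gas phase, the change from B3LYP-D3(BJ)/def2-SVP to PBE0-D3(BJ)/def2-TZVP//B3LYP-D3(BJ)/def2-SVP lowers the barrier, counted from the complex of the two partners, by 1.7 kcal/mol.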